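`[CH2:1]=[N+:3]=[N-:9].Fc1cc(F)cc(C[C:5]#[CH:8])c1>>Fc1cc(F)cc(C[C:5]2=[CH:8][CH2:1][N:3]=[N:9]2)c1`

`C[CH:1]=[N+:3]=[N-:9].Fc1cc(F)cc(C[C:5]#[CH:8])c1>>C[C@@H:1]1[N:3]=[N:9][C:5](Cc2cc(F)cc(F)c2)=[CH:8]1`

The two reactions drawn here belong to one class: read from left to right, each is a 1,3-dipolar cycloaddition of a diazo compound to an alkyne.

The alkyne partner is the same molecule in both reactions. Its terminal carbon C8 carries one hydrogen, and its inner carbon C5 carries a methylene link to a benzene ring with two fluorine atoms, each meta to that link. The bond changes as drawn are also the same in both. Each diazo compound has a chain of three atoms, C1, N3 and N9, with a formal plus charge on N3 and a formal minus charge on N9. C1 bonds to the terminal alkyne carbon: C1-C8 forms. N9 bonds to the inner alkyne carbon: N9-C5 forms. C1-N3 drops to a single bond, and C8-C5 drops to a double bond. No atom leaves.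

The hydrogen member starts from diazomethane, where C1 carries two hydrogens. The methyl member starts from diazoethane, where a methyl group replaces one of those hydrogens. That methyl group is the one change between the two reactions, and it sits directly on C1, an atom at one end of a new bond.

Each product is a neutral five-membered ring of C1, N3, N9, C5 and C8, with a nitrogen-nitrogen double bond and a carbon-carbon double bond, and C5 still carries the fluorinated benzyl group. In the hydrogen member's product, C1 is a ring methylene. In the methyl member's product, C1 carries the methyl group and one hydrogen, and it is a stereocentre drawn as one hand.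

A barrier means, for both members, the height above the separated molecules; electronic energy and the gas phase hold for every barrier here; at 1.0 kcal/mol or less a gap counts as too close to call; one set of geometries, from B3LYP-D3(BJ)/def2-SVP, serves both levels.

At B3LYP-D3(BJ)/def2-SVP the barrier is 13.3 kcal/mol for the hydrogen member and 10.6 kcal/mol for the methyl member; the gap is 2.7 kcal/mol, and the lower barrier is the methyl member's.

The barriers at ωB97M-V/def2-TZVP are 16.7 kcal/mol for the hydrogen member and 13.7 kcal/mol for the methyl member: the two lie 3.0 kcal/mol apart, and the methyl member has the lower barrier.

Set against B3LYP-D3(BJ)/def2-SVP, ωB97M-V/def2-TZVP moves the hydrogen member's barrier by +3.4 kcal/mol and the methyl member's by +3.1 kcal/mol: the gap (the methyl member's barrier less the hydrogen member's) goes from -2.7 kcal/mol to -3.0 kcal/mol and so moves by 0.3 kcal/mol.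

Across 327 counted pairs of 313 reactions in this class, a barrier's move has a median size of 3.5 kcal/mol, a gap's move one of 0.4 kcal/mol, and eight of ten gaps move by no more than 1.1 kcal/mol; where the gap is called at B3LYP-D3(BJ)/def2-SVP, in 226 pairs, the order holds at ωB97M-V/def2-TZVP in 209, turns in 4 and is too close to call in 13; this pair is one of those counted.

If a further pair of this class is in question, the gap at B3LYP-D3(BJ)/def2-SVP stands for the gap at ωB97M-V/def2-TZVP, give or take 1.1 kcal/mol in eight cases of ten; a barrier by itself moves by 3.5 kcal/mol in the median, at least twice as far as a gap (0.4 kcal/mol); how true either level is lies outside these numbers.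

The gap of this pair moves by 0.3 kcal/mol, which lies within the 1.1 kcal/mol of eight in ten; the pair's order holds: the methyl member has the lower barrier at B3LYP-D3(BJ)/def2-SVP and at ωB97M-V/def2-TZVP.

How often such an estimate holds was counted on some computed cases of the class; for further cases it may hold less often.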